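Student: What actually happens to the ring in `CO[C:1]1=[N:5][C@H:9](Br)[CH2:6]1>>CO[C:1](/[N:5]=[CH:9]/Br)=[CH2:6]`?

Tutor: Let us take it slowly, and with one pointed question: how far has the ring bond that must break stretched by the time the system reaches its saddle point? Start with what the drawing tells you. The starting molecule is a four-membered ring. Going round it, C1 carries the methoxy group and is doubly bonded to N5, N5 is joined to C9, C9 carries the bromine and a hydrogen, and C6, a methylene carbon, closes the ring back to C1. As drawn, from left to right, this step is a four-electron ring opening of a 1-azetine.

Now compare the two sides atom by atom. C6-C9 breaks. C6-C1 rises to a double bond, N5-C9 rises to a double bond, and C1-N5 drops to a single bond. No new bond forms between atoms that were apart, and the product is an open chain. That leaves several things open. Does the chain appear through an intermediate? Where between ring and chain does the saddle point lie? Which end of the breaking bond gathers electrons? How high is the climb, and where does the step end?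

By bond order is meant the Wiberg bond order in the IAO basis, by charge the IAO charge, at B3LYP-D3(BJ)/def2-SVP. Take the stretching bond to begin with. The ring has C6-C9 measuring 1.55 Å at the reactant end of the path, and the saddle point has C6-C9 measuring 2.15 Å at the transition state. How far has this bond come in electronic terms? C6-C9 has made 50% of its change in bond order, with a C6-C9 bond order of 0.53. What about the other three bonds at that same point? There the structure carries a C6-C1 bond order of 1.30, an N5-C9 bond order of 1.36 and a C1-N5 bond order of 1.39.

Is there an intermediate on the way, then? Along the path the bonds change in one stage, and the saddle point is central.

Next, the two carbons of the breaking bond. The methylene carbon moves from C6 with a charge of -0.29 e at the reactant end of the path to C6 with a charge of -0.38 e at the transition state. The carbon bearing bromine moves from C9 with a charge of -0.01 e at the reactant end of the path to C9 with a charge of -0.02 e at the transition state.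

Now for the height of the climb. The level is ωB97M-V/def2-TZVP//B3LYP-D3(BJ)/def2-SVP in the gas phase and the energies are given in electronic energy, unless something else is named; a barrier is counted from the reactant at its lowest located minimum. The calculation gives a barrier in electronic energy above the reactant at its lowest located minimum at ωB97M-V/def2-TZVP//B3LYP-D3(BJ)/def2-SVP in the gas phase that comes to 37.4 kcal/mol. Does a surrounding continuum change that picture? Going from the gas phase to the SMD (solvation model based on density) continuum model of acetonitrile at B3LYP-D3(BJ)/def2-SVP, in electronic energy, raises the barrier, counted from the reactant at its lowest located minimum, by 2.7 kcal/mol.

Finally, where does the open chain end up relative to the ring? The step closes with a reaction energy of 5.5 kcal/mol in electronic energy between the separate, relaxed molecules of the two sides at ωB97M-V/def2-TZVP//B3LYP-D3(BJ)/def2-SVP in the gas phase.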